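Which bonds have to be made and broken in `C[C:7](=O)[O:2]/[C:8](C)=[C:9](/C1CC1)[C:5](C(F)(F)F)=[O:4]>>C[C:7](=O)[O:4]/[C:5](C(F)(F)F)=[C:9](/C1CC1)[C:8](C)=[O:2]`? O4-C7 forms and O2-C7 breaks: one bond forms, one bond breaks, and both belong to the same carbon, C7.

As drawn, from left to right, this step is a 1,5-shift of an acyl group between the two oxygens of an enol ester of a 1,3-dicarbonyl compound.

What does the reactant carry at its reacting atoms? C7 is the carbonyl carbon of an acetyl group: it bears a methyl group and a doubly bonded oxygen, and its remaining bond goes to O2. O2 links this acetyl group to C8. C8 bears a methyl group of its own and stands in a double bond to C9. C9 carries a cyclopropyl group and is singly bonded to C5. C5 is a ketone carbon: it holds the trifluoromethyl group and a double bond to O4.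

What joins the two oxygens between which C7 changes partners? A chain of five atoms does: O2, C8, C9, C5, O4.

What happens to the bonds of that chain? C8-O2 rises to a double bond, and C5-C9 rises to a double bond. O4-C5 drops to a single bond, and C9-C8 drops to a single bond. All of this belongs to the same step.

Which groups stay where they are? The methyl group on C8, the cyclopropyl group on C9 and the trifluoromethyl group on C5 keep their carbons, and the methyl group and doubly bonded oxygen of the acetyl group keep C7. One molecule enters and one molecule leaves, and the two are isomers.

What is new in the product, `C[C:7](=O)[O:4]/[C:5](=[C:9](\[C:8](C)=[O:2])C1CC1)C(F)(F)F`? The acetyl group now stands on O4, the oxygen of the carbon with the trifluoromethyl group, and the ketone carbon is now C8, with its methyl group.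

B3LYP-D3(BJ)/def2-SVP for energies, geometries and harmonic frequencies alike, an ideal gas at 298.15 K and 1 atm; in this class one molecule passes through the saddle point, and barriers count from the reactant at its lowest located minimum.

From electronic to Gibbs free energy a barrier adds three changes: zero-point energy, thermal enthalpy, and entropy times minus the temperature.

The barrier goes from 13.1 kcal/mol in electronic energy to 14.2 kcal/mol in free energy: by +1.1 kcal/mol.

By itself the entropy term is +2.2 kcal/mol: on one molecule's way to the saddle point, translation and nearly all rotation stay as they were.

Four in five of 213 counted reactions of the class show a correction from -0.2 kcal/mol to +1.6 kcal/mol, median +0.7 kcal/mol; here it lies inside that range.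

For a further reaction of the class: its electronic barrier plus 0.7 kcal/mol, margin 0.9 kcal/mol: enough in at least four of five counted reactions.

Here: 13.1 kcal/mol plus 0.7 kcal/mol makes 13.8 kcal/mol, against 14.2 kcal/mol computed: 0.4 kcal/mol apart, inside the margin.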